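How high a barrier stands between these two partners and the ring they close?

The step as drawn is `O=C1CC/[N+:6](=[CH:4]/C2CC2)[N-:8]1.N#CC[N:3]=[CH2:1]>>N#CC[N:3]1[C@H:4](C2CC2)[N:6]2CCC(=O)[N:8]2[CH2:1]1`. As drawn, from left to right, this step is a 1,3-dipolar cycloaddition of an azomethine imine to an imine. Partner A is `O=C1CC/[N+:6](=[CH:4]/C2CC2)[N-:8]1`, which bears C4, N6 and N8, and partner B is `[CH2:1]=[N:3]CC#N`, which bears C1 and N3.

Start with what the drawing shows. Partner A is a ring that holds N6 and N8 side by side, along with two methylene groups and a carbonyl carbon. N6 carries a formal positive charge and N8 a formal negative charge, and N8 is bonded directly to the carbonyl carbon. C4 stands outside the ring, doubly bonded to N6, and carries a hydrogen and a cyclopropyl group. In partner B, N3 bears the cyanomethyl group and C1 is a methylene end, doubly bonded to N3.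

Two bonds form, C4-N3 and N8-C1, so the partners become linked at both ends and a new ring closes. C4-N6 drops to a single bond. N3-C1 drops to a single bond as well.

Several things have to be known before any height means much. Do these changes happen in one passage, or does an intermediate stand between the two ends? What does the transition state look like? Which partner gives electrons?

Take the passage to begin with. In the calculation, along the path the bonds change in one stage. The transition state on this path is exo, and the optimised structure there has C4-N3 at 2.11 Å and N8-C1 at 1.98 Å at the transition state.

Distances alone leave open how much bonding has developed. Charges are IAO charges and bond orders are Wiberg bond orders in the IAO basis, at B3LYP-D3(BJ)/def2-SVP. The two new bonds come out with a bond order of 0.39 for C4-N3 at the transition state and a bond order of 0.47 for N8-C1. How far has each come? C4-N3 has covered 40% of the way to its product bond order, and N8-C1 has covered 46% of the way to its product bond order. And the two bonds drawn double in the reactants? Here the calculation has a bond order of 1.33 for C4-N6 at the transition state and a bond order of 1.44 for N3-C1.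

Where, then, does the saddle point lie between the two ends? On average the two forming bonds stand at 43% of their change in bond order, and the saddle point is central.

Now the electrons. Which way do they go? The orbital energies offer a start: the gap from the HOMO of partner B to the LUMO of partner A at B3LYP-D3(BJ)/def2-SVP, 6.4 eV, is larger than the gap from the HOMO of partner A to the LUMO of partner B at B3LYP-D3(BJ)/def2-SVP, 4.6 eV. The charges give a direct count: partner A has given up 0.13 e of charge at the transition state, and partner B has taken up 0.13 e of charge at the transition state. What happens on N8, the atom drawn with the negative charge? The calculation has N8 with a charge of -0.39 e at the reactant end of the path, and beside it N8 with a charge of -0.28 e at the transition state.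

That leaves the height itself. Unless something else is named, an energy here is a free energy (low modes after Grimme, 1 M) at ωB97M-V/def2-TZVP on geometries from B3LYP-D3(BJ)/def2-SVP in the gas phase and a barrier is counted from the complex of the two partners. For this step the calculation gives a barrier that comes to 25.4 kcal/mol above the complex of the two partners, in free energy (low modes after Grimme, 1 M) at ωB97M-V/def2-TZVP//B3LYP-D3(BJ)/def2-SVP in the gas phase. And where does the step end? The computed path closes with a -17.0 kcal/mol reaction energy between the minima at the two ends of the path, in free energy (low modes after Grimme, 1 M) at ωB97M-V/def2-TZVP//B3LYP-D3(BJ)/def2-SVP in the gas phase.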